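`C[c:8]1[c:9](O)o[cH:4][c:5]1N`

Let us put up what the two reactions share. Each starts from a five-membered ring of four carbons and one oxygen, with a methyl group on C8, an amino group on C5 and a lone hydrogen on C4. In each, C9 and C4 are the two carbons on either side of the ring oxygen, and the step joins them: C9-C4 forms. With the oxygen as the bridge, the new bond closes a ring of three atoms, and the four carbons C9, C8, C5 and C4 are left as a ring of four. In the drawing, C5-C8 rises to a double bond, while C9-C8 drops to a single bond and C5-C4 drops to a single bond. Here is the hydroxy case in full: `C[c:8]1[c:9](O)o[cH:4][c:5]1N>>C[C:8]1=[C:5](N)[CH:4]2O[C:9]21O`. And here is the amino case: `C[c:8]1[c:9](N)o[cH:4][c:5]1N>>C[C:8]1=[C:5](N)[CH:4]2O[C:9]21N`.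

Now the one change. It sits on C9, an atom that gains a bond in the step. In `Cc1c(N)coc1O` that carbon carries a hydroxy group, and in `Cc1c(N)coc1N` it carries a second amino group. Everything else on the board is untouched.

What do we want to know? How high is the climb to such a bicyclic product, and how does it respond to the group on C9? What does C9 itself look like at the saddle point? Does the partner atom C4 notice the swap at all? And where does the step end in energy?

We need a convention before any energy goes on the board: barriers are counted from the minimum at the reactant end of the path; unless something else is named they are given in electronic energy, in the gas phase, at ωB97M-V/def2-TZVP//B3LYP-D3(BJ)/def2-SVP. For the climb, the calculation gives that from the amino member to the hydroxy member the barrier in electronic energy above the minimum at the reactant end of the path at ωB97M-V/def2-TZVP//B3LYP-D3(BJ)/def2-SVP in the gas phase goes up by 2.3 kcal/mol, from 76.0 kcal/mol to 78.3 kcal/mol.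

Next we walk up to each transition state. One more convention: by bond order is meant the Wiberg bond order in the IAO basis, by charge the IAO charge, at B3LYP-D3(BJ)/def2-SVP. The swapped group stands on C9. That atom is where we look to begin with, and the calculation finds that the charge on C9 at the transition state of the hydroxy member, 0.50 e, is more positive than that at the transition state of the amino member, 0.41 e. Then we turn to the new bond and to its other end, where the two members are about the same in the C9-C4 distance and the charge on C4, all at the transition state. As for the place of the saddle point along the path, the transition state is central in both members.

That leaves the far end of the step, the bicyclic products `CC1=C(N)C2OC12O` and `CC1=C(N)C2OC12N`. According to the calculation, the reaction energy in electronic energy between the minima at the two ends of the path at ωB97M-V/def2-TZVP//B3LYP-D3(BJ)/def2-SVP in the gas phase for the amino member, 57.0 kcal/mol, and that for the hydroxy member, 56.1 kcal/mol, are about the same.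

We finish with the climb at the level of the geometries themselves. There the calculation gives an 80.6 kcal/mol barrier in electronic energy above the minimum at the reactant end of the path at B3LYP-D3(BJ)/def2-SVP in the gas phase for the hydroxy member. Beside it on the board we write a 77.7 kcal/mol barrier in electronic energy above the minimum at the reactant end of the path at B3LYP-D3(BJ)/def2-SVP in the gas phase for the amino member.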